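`CC(=O)[C:4](C)=[N+:2]=[N-:1].CC[C:6](C)=[S:7]`

What goes on, bond by bond, when this diazo compound meets this thiocarbonyl compound, and where on the path is the transition state?

Good question, and the place to start is the ring of five atoms in which the bonds change: C4, N2, N1, C6 and S7. Here is the step as drawn: `CC(=O)[C:4](C)=[N+:2]=[N-:1].CC[C:6](C)=[S:7]>>CC[C@:6]1(C)[N:1]=[N:2][C@@:4](C)(C(C)=O)[S:7]1`. As drawn, from left to right, this step is a 1,3-dipolar cycloaddition of a diazo compound to a thiocarbonyl group.

Let us read the left side atom by atom. In the diazo compound, C4 carries a methyl group and an acetyl group, and it is doubly bonded to N2, which holds the formal positive charge. N2 is doubly bonded in turn to N1, the end nitrogen, which holds the formal negative charge. So C4, N2 and N1 form a chain of three atoms. In the thiocarbonyl compound, C6 carries a methyl group and an ethyl group and is doubly bonded to S7, and this molecule has no formal charges.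

Now the right side. S7 is bonded to C4 and N1 is bonded to C6, so the chain and the thiocarbonyl group have joined into a ring. Go round it and you meet C4, N2, N1, C6 and S7, and then C4 again. Two bonds form, C4-S7 and N1-C6. C4-N2 drops to a single bond, and so does S7-C6. C4 and C6 each end up with four single bonds, and the formal charges are gone.

The two drawings leave open the path between them, so let us follow it from the reactant end. Two conventions come with the numbers. Unless something else is named, barriers are counted from the complex of the two partners and given in electronic energy, in the gas phase, at B3LYP-D3(BJ)/def2-SVP. The bond orders are of Wiberg's kind, in the IAO basis and the charges are IAO charges.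

Start with the distance between C4 and S7 and the one between N1 and C6: at 23% of the stretch of the path in which the bonds change, the electronic energy at B3LYP-D3(BJ)/def2-SVP in the gas phase is 9.7 kcal/mol above the complex of the two partners, with C4-S7 at 2.70 Å (bond order 0.10), N1-C6 at 2.43 Å (0.13).

How high is the transition state that C4-S7 and N1-C6 pass through? The calculation gives a barrier that comes to 13.5 kcal/mol in electronic energy above the complex of the two partners at B3LYP-D3(BJ)/def2-SVP in the gas phase, and beside it stands a barrier that comes to 14.7 kcal/mol in electronic energy above the complex of the two partners at ωB97M-V/def2-TZVP//B3LYP-D3(BJ)/def2-SVP in the gas phase.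

Where does that transition state lie for the ring of C4, N2, N1, C6 and S7? Early or late is judged here by the bond orders: on average the two forming bonds have come 35% of their way at the transition state (early under 40%, late over 60%), which makes it early; the place on the way, in per cent of the stretch, is a second measure. As for the place on the way, 48% of the stretch of the path in which the bonds change lies before the transition state.

Do N1-C6 and C4-S7 change together or one after the other? Along the path N1-C6 and C4-S7 change together. In the calculation, N1-C6 reaches half of its change at 57% of the stretch of the path in which the bonds change, and C4-S7 reaches half of its change at 59% of that stretch.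

Now look again at C4-S7 and N1-C6: at 98% of the stretch of the path in which the bonds change, the electronic energy at B3LYP-D3(BJ)/def2-SVP in the gas phase is 8.7 kcal/mol below the complex of the two partners, with C4-S7 at 1.99 Å (bond order 0.86), N1-C6 at 1.53 Å (0.93). The point at 98% of that stretch is not the path's end: its energy stands 4.3 kcal/mol above the minimum at the product end of the path. The whole step has a reaction energy that comes to -13.0 kcal/mol in electronic energy between the minima at the two ends of the path at B3LYP-D3(BJ)/def2-SVP in the gas phase. With the geometries unchanged, a better level, ωB97M-V/def2-TZVP, gives this step a reaction energy of -21.5 kcal/mol.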